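How far along is this step when it reaches its saddle point? I start from the drawing: `C[c:3]1nc[cH:9][n:1][n:5]1.c1cncc([C:7]#[CH:2])c1>>C[c:3]1nc[cH:9][c:7](-c2cccnc2)[cH:2]1.[N:1]#[N:5]`. I sort the two molecules: partner A is `C[c:3]1nc[cH:9][n:1][n:5]1`, which bears N1, C3, N5 and C9, and partner B is `[CH:2]#[C:7]c1cccnc1`, which bears C2 and C7. Partner A is a six-membered ring with three nitrogens. Partner B is a terminal alkyne on a pyridine ring.

I read off the bonds. Two bonds form, C3-C2 and C9-C7. Two bonds break, C3-N5 and N1-C9. N1 and N5 are neighbours in the ring, and they leave as dinitrogen. A new six-membered ring remains, a pyridine. I check the substituents next. A methyl group sits on C3. C9 carries a hydrogen. On the other partner, C2 carries a hydrogen and C7 carries the pyridine ring. So the methyl-bearing carbon meets the hydrogen-bearing alkyne end, and the pyridine ring ends up on the carbon joined to C9.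

I have three questions. Do the two new bonds advance at one pace? Do the ring bonds give way while they form? Does anything stop the path between its two ends?

The step drawn here, read from left to right, is a Diels-Alder reaction of a triazine or pyridazine with an alkyne in which dinitrogen leaves in the same kinetic step. From the saddle point the path followed at this level leads down to the aromatic ring and dinitrogen and passes the bicyclic adduct's geometry without stopping at a minimum.

Now the saddle point. How close have the carbons come? C9-C7 at the transition state, 2.25 Å, is longer than C3-C2, 2.07 Å. I turn to the ring bonds, which begin with C3-N5 measuring 1.34 Å at the reactant end of the path and N1-C9 measuring 1.33 Å. How much have they stretched? C3-N5 at the transition state, 1.40 Å, and N1-C9, 1.37 Å, are about the same.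

I need a yardstick for progress. Bond orders are Wiberg bond orders in the IAO basis and charges are IAO charges, at B3LYP-D3(BJ)/def2-SVP. I take the new bonds: C3-C2 stands at 28% of its change in bond order at the transition state, and C9-C7 stands at 22% of its change in bond order. I take the ring bonds: C3-N5 stands at 17% of its change in bond order, and N1-C9 stands at 14% of its change in bond order. How does that sort along the path? Along the path C3-N5 lags behind C3-C2, and along the path C9-C7 changes before N1-C9. Where does the saddle point lie? The four forming and breaking bonds have made 20% of their change in bond order on average at the transition state, and the saddle point is early. Does the path pause anywhere? The path runs in two stages through a single transition state, with no minimum between them.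

Which partner gives electrons? Partner B has given up 0.04 e of charge at the transition state, and partner A has taken up 0.04 e of charge at the transition state.

Now the energy. Unless the sentence names something else, read every energy as electronic energy at ωB97M-V/def2-TZVP on geometries from B3LYP-D3(BJ)/def2-SVP in the gas phase and every barrier as measured from the complex of the two partners. How high is the climb? The calculation gives a barrier of 29.1 kcal/mol at ωB97M-V/def2-TZVP//B3LYP-D3(BJ)/def2-SVP in the gas phase, in electronic energy, above the complex of the two partners. What does it cost to bend each partner into shape? The electronic distortion energy of partner B at B3LYP-D3(BJ)/def2-SVP in the gas phase, 13.4 kcal/mol, is smaller than that of partner A, 22.8 kcal/mol. What does the attraction between the bent partners contribute? The 22.8 kcal/mol of electronic energy to distort partner A, the 13.4 kcal/mol of electronic energy to distort partner B and the electronic interaction energy of -15.7 kcal/mol between them add up to the barrier of 20.5 kcal/mol in electronic energy above the separated molecules at B3LYP-D3(BJ)/def2-SVP in the gas phase. Where does the step end? I arrive at a -96.5 kcal/mol reaction energy at ωB97M-V/def2-TZVP//B3LYP-D3(BJ)/def2-SVP in the gas phase, in electronic energy, between the minima at the two ends of the path.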